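A: Start with the bonds. In `N[C@@:8]1([C:4](=O)O)[CH2:7][C@H:3]1N` the acid carbon C4 hangs on C8, and C8, C7 and C3 make up the three-membered ring. In `N/[C:8]([CH2:7][C:4](=O)O)=[CH:3]\N` the acid carbon sits on C7. C7-C4 forms, C8-C4 breaks, C3-C7 breaks.

B: And C8-C3?

A: It is one of the ring bonds that are kept. In the drawn reactant it is single. C8-C3 rises to a double bond in the product, with an amino group on each of its carbons.

B: So the ring opens and the carboxyl group moves from C8 to its neighbour C7, all in the same step. Which atoms make up the reacting ring?

A: The reacting atoms C3, C7, C4 and C8 form a ring of four atoms at the transition state.

B: Then my questions. Where on the path does the transition state lie? How high is it? And does the acid carbon let go of C8 while it takes hold of C7, or is there an order?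

A: Two conventions, then we walk the path. On the bookkeeping, the charges are IAO charges and the bond orders are of Wiberg's kind, in the IAO basis. On the energies, what follows is electronic energy at B3LYP-D3(BJ)/def2-SVP in the gas phase wherever nothing else is named, with each barrier counted from the minimum at the reactant end of the path.

B: Take a point near the reactant end. I want to see the ring bond to the methylene carbon and the distance from that carbon to the acid carbon.

A: In the calculation, at 24% of the stretch of the path in which the bonds change the electronic energy at B3LYP-D3(BJ)/def2-SVP in the gas phase is 38.2 kcal/mol above the minimum at the reactant end of the path, with C7-C4 at 2.25 Å (bond order 0.08), C8-C4 at 1.50 Å (0.93), C3-C7 at 2.11 Å (0.63).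

B: Next, the top. Where is it?

A: On the computed path, the transition state lies at 57% of the stretch of the path in which the bonds change.

B: And how is that position to be judged by the bonds themselves?

A: Judged by how far the bond changes have come, the transition state is central.

B: Its height?

A: The saddle point stands for a 64.6 kcal/mol barrier in electronic energy above the minimum at the reactant end of the path at B3LYP-D3(BJ)/def2-SVP in the gas phase. A single-point energy on the same geometry yields a 65.5 kcal/mol barrier in electronic energy above the minimum at the reactant end of the path at ωB97M-V/def2-TZVP//B3LYP-D3(BJ)/def2-SVP in the gas phase.

B: Now the sequence. The acid carbon has an old partner and a new one. What does the path say about those two bonds?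

A: As for the migrating group, along the path C8-C4 lags behind C7-C4.

B: And the ring bond against the old bond to the acid carbon?

A: Here too there is an order: along the path C3-C7 changes before C8-C4.

B: Are these separate episodes on the path?

A: Along the path the bonds change in one stage.

B: Where does the old bond pass its midpoint?

A: By the bond orders, C8-C4 reaches half of its change at 80% of the stretch of the path in which the bonds change.

B: Then look at the product end of the stretch. What I want to read there is the new bond from the methylene carbon to the acid carbon, the remaining contact with C8, and the energy.

A: There the optimised path has this: at 100% of the stretch of the path in which the bonds change the electronic energy at B3LYP-D3(BJ)/def2-SVP in the gas phase is 22.8 kcal/mol above the minimum at the reactant end of the path, with C7-C4 at 1.46 Å (bond order 0.99), C8-C4 at 1.99 Å (0.18), C3-C7 at 2.42 Å (0.01).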